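I read the drawing first: `CC(=O)O/[CH:3]=[CH:6]/[CH:7]=[CH2:9].Clc1ccccc1[CH:1]=[O:2]>>CC(=O)O[C@H:3]1[CH:6]=[CH:7][CH2:9][O:2][C@@H:1]1c1ccccc1Cl`. C3 carries the acetoxy group through its ester oxygen. C6 and C7 sit between C3 and the methylene end C9. C1 is the aldehyde carbon, and it carries a benzene ring with chlorine in the ortho position. O2 sits on C1 as the carbonyl oxygen.

The step drawn here, read from left to right, is a hetero-Diels-Alder reaction of a diene with a heterodienophile.

I commit to the bond changes. C3-C1 forms. C9-O2 forms. C6-C7 rises to a double bond. C3-C6 drops to a single bond. C7-C9 drops to a single bond. C1-O2 drops to a single bond. The product ring has six atoms: C3, C6, C7, C9, O2 and C1.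

What could someone say from the structures alone? The forecaster judged that the acetoxy oxygen would donate into the diene. It reasoned that the aldehyde carbon would be the electrophilic partner. It thought the ortho chlorine would sharpen that electrophilicity. The forecaster assumed that a carbonyl partner would react sluggishly here without a catalyst. It expected the barrier to reflect that. For the overall energy, the forecaster reasoned that a new carbon-carbon bond and a new carbon-oxygen bond should release energy at the expense of two pi bonds. It thought the strong carbonyl pi bond would temper that gain. It expected the lost conjugation of the aldehyde with its ring to temper it too. It expected the same of the lost conjugation of the acetoxy group with the diene.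

Before any energy I fix my terms: unless something else is named, barriers are counted from the separated molecules and given in electronic energy, in the gas phase, at ωB97M-V/def2-TZVP//B3LYP-D3(BJ)/def2-SVP. The transition state computed for this step is the exo one; the endo one lies lower in energy. For the saddle point I land on a barrier that comes to 24.7 kcal/mol above the separated molecules, in electronic energy at ωB97M-V/def2-TZVP//B3LYP-D3(BJ)/def2-SVP in the gas phase. The blind forecast of 30.0 kcal/mol for the barrier in electronic energy above the separated molecules at ωB97M-V/def2-TZVP//B3LYP-D3(BJ)/def2-SVP in the gas phase was 5.3 kcal/mol too high.

Now the zero. The two partners also sit in a complex at the reactant end of the path. From that minimum I count a barrier that comes to 29.5 kcal/mol above the complex of the two partners, in electronic energy at ωB97M-V/def2-TZVP//B3LYP-D3(BJ)/def2-SVP in the gas phase. I want the distance between the two zeros as well. I take it on the surface of the geometries themselves. Counted from the complex of the two partners the barrier in electronic energy at B3LYP-D3(BJ)/def2-SVP in the gas phase is 7.5 kcal/mol higher than counted from the separated molecules. One caution: in a basis of this size each partner borrows the other's basis functions once the two are close, which lowers the complex and the transition state by a few kcal/mol against the separated molecules (basis-set superposition).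

Next I keep the geometries and swap the method. Side by side, the barrier in electronic energy above the separated molecules in the gas phase, always with the saddle point and the minima on both sides as optimised at B3LYP-D3(BJ)/def2-SVP, comes to 17.9 kcal/mol at B3LYP-D3(BJ)/def2-SVP, 32.1 kcal/mol at B3LYP/6-31G(d), 23.3 kcal/mol at B3LYP-D3(BJ)/def2-TZVP, 24.3 kcal/mol at M06-2X/def2-TZVP and 24.7 kcal/mol at ωB97M-V/def2-TZVP. I measure the shifts one at a time. With B3LYP-D3(BJ)/def2-SVP as the reference, B3LYP/6-31G(d)//B3LYP-D3(BJ)/def2-SVP gives a barrier, counted from the separated molecules, that is 14.2 kcal/mol higher, in electronic energy in the gas phase. I note that and take the next: with B3LYP-D3(BJ)/def2-SVP as the reference, B3LYP-D3(BJ)/def2-TZVP//B3LYP-D3(BJ)/def2-SVP gives a barrier, counted from the separated molecules, that is 5.4 kcal/mol higher, in electronic energy in the gas phase. A third shift completes the set: with B3LYP-D3(BJ)/def2-SVP as the reference, M06-2X/def2-TZVP//B3LYP-D3(BJ)/def2-SVP gives a barrier, counted from the separated molecules, that is 6.4 kcal/mol higher, in electronic energy in the gas phase.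

Last comes the medium. At B3LYP-D3(BJ)/def2-SVP, in electronic energy, a conductor-like polarizable continuum model of acetonitrile in place of the gas phase raises the barrier, counted from the separated molecules, by 1.5 kcal/mol. The second model of that solvent comes next: at B3LYP-D3(BJ)/def2-SVP, in electronic energy, the SMD (solvation model based on density) continuum model of acetonitrile in place of the gas phase raises the barrier, counted from the separated molecules, by 1.1 kcal/mol. Now the other solvent: at B3LYP-D3(BJ)/def2-SVP, in electronic energy, a conductor-like polarizable continuum model of toluene in place of the gas phase moves the barrier, counted from the separated molecules, by 0.8 kcal/mol: the two values count as about the same. Its second model closes the set: at B3LYP-D3(BJ)/def2-SVP, in electronic energy, the SMD (solvation model based on density) continuum model of toluene in place of the gas phase raises the barrier, counted from the separated molecules, by 1.3 kcal/mol.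

Now I go to where the step leads. I find a -15.7 kcal/mol reaction energy between the minima at the two ends of the path, in electronic energy at B3LYP-D3(BJ)/def2-SVP in the gas phase. I also find a -20.9 kcal/mol reaction energy between the minima at the two ends of the path, in electronic energy at ωB97M-V/def2-TZVP//B3LYP-D3(BJ)/def2-SVP in the gas phase. I end on a -25.7 kcal/mol reaction energy between the separate, relaxed molecules of the two sides, in electronic energy at ωB97M-V/def2-TZVP//B3LYP-D3(BJ)/def2-SVP in the gas phase. The blind forecast of -17.0 kcal/mol for the reaction energy in electronic energy between the separate, relaxed molecules of the two sides at ωB97M-V/def2-TZVP//B3LYP-D3(BJ)/def2-SVP in the gas phase was 8.7 kcal/mol too high.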